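The bonds to be made and broken are read from the labelled reaction `CCC[C:2](=[O:8])/[CH:9]=[CH:5]\[O:3][C:4](C)=O>>CCC/[C:2]([O:8][C:4](C)=O)=[CH:9]/[CH:5]=[O:3]`: O8-C4 forms and O3-C4 breaks, and the acetyl group, whose carbonyl carbon is C4, moves from O3 to O8. The reactant is an open chain. C2 is a ketone carbon, doubly bonded to O8, with a propyl group on one side and C9 on the other. C9 and C5 are joined by a carbon-carbon double bond and each carries one hydrogen; C2 and O3 stand cis across this bond as drawn. O3 links C5 to C4, and C4 bears a methyl group and a carbonyl oxygen, an acetate on the enol oxygen O3. Three carbons, C2, C9 and C5, lie between the two oxygens O8 and O3. In the product, O8-C2 drops to a single bond and O8 is the ester oxygen. C2-C9 rises to a double bond. C9-C5 drops to a single bond and C5-O3 rises to a double bond, and C5 is a formyl carbon with O3 as its carbonyl oxygen. For this reaction's class there is a card (a summary in numbers, counted over reactions of one class), made from 34 reactions that we computed ourselves; as drawn, each is a 1,5-shift of an acyl group between the two oxygens of an enol ester of a 1,3-dicarbonyl compound; without exception they start from an enol ester, carbonate, thiocarbonate or carbamate formed at the acetyl group of a 1,3-diketone or the formyl group of a 3-oxoaldehyde. The level is ωB97M-V/def2-TZVP//B3LYP-D3(BJ)/def2-SVP in the gas phase, the energies are electronic, and a barrier counts from the minimum at the reactant end of the path. The card's barriers have a median of 14.8 kcal/mol; eight of ten lie between 13.8 kcal/mol and 17.5 kcal/mol. Estimating each member by the median of all the others gives a mean absolute error of 1.5 kcal/mol, and 71% of the members come out within two kcal/mol. The other members' median gives this reaction 14.8 kcal/mol. This reaction's barrier from the calculation itself is 15.0 kcal/mol. Held against the range that eight in ten of the card's barriers fill, this barrier lies inside it. By 0.2 kcal/mol the estimate is too low: a miss smaller than the card's mean error, 1.5 kcal/mol. At the saddle point, the card has O8-C4 between 1.71 Å and 1.79 Å in eight of ten reactions and estimates 1.76 Å; calculated: 1.75 Å; the card has O3-C4 between 1.70 Å and 1.80 Å in eight of ten reactions and estimates 1.76 Å; calculated: 1.76 Å.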